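How far along its path does the saddle point of this step lie, and does the step go with the other steps of its class? At the reactant end of the path, before any bond has started to change, the molecule is the open chain `c1ccc(/[CH:8]=[CH:9]/[CH:7]=[CH:6]\[CH:1]=[CH2:3])nc1`, and the other end of the path is the ring compound `c1ccc([C@@H:8]2[CH2:3][CH:1]=[CH:6][CH:7]=[CH:9]2)nc1`. The step drawn here, read from left to right, is a 6 pi electrocyclic ring closure.

Read along the chain, the reactant holds six carbon atoms in the sequence C8, C9, C7, C6, C1, C3. Its three double bonds are C9-C8, C6-C7 and C3-C1, and the single bonds C7-C9 and C1-C6 join them. As drawn, the chain is cis at C6-C7 and trans at C9-C8. The two ends of the chain are C3 and C8. C3 is a methylene end with two hydrogens and no other group. C8 carries one hydrogen and a pyridine ring, attached through the ring carbon next to the pyridine nitrogen. C9, C7, C6 and C1 each carry one hydrogen and no other group. Of the six reacting atoms, C8 is therefore the one that bears a substituent.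

One bond forms: C3-C8 closes the ring between the two chain ends. The remaining changes run around the chain. C3-C1 drops to a single bond, C6-C7 drops to a single bond, and C9-C8 drops to a single bond. C1-C6 rises to a double bond, and C7-C9 rises to a double bond. No bond of the pyridine ring changes.

The product is a cyclohexadiene, a six-membered ring of carbon atoms. Its two double bonds, C1-C6 and C7-C9, are joined through C6-C7. C3 is now a ring methylene between C8 and C1. C8 is a saturated ring carbon and a stereocentre as drawn, bonded to C3, C9, its hydrogen and the pyridine ring. The bond to follow along the path is C3-C8, the one bond that forms.

Energies are electronic, at B3LYP-D3(BJ)/def2-SVP in the gas phase, counted from the minimum at the reactant end of the path; how far a bond has come means the share made of its change in Wiberg bond order between the path's two ends. This step's barrier is 20.1 kcal/mol and its reaction energy -18.2 kcal/mol. At the saddle point C3-C8 measures 2.26 Å (bond order 0.41). The forming bond has come 40% of its way at the saddle point; the 174 steps of its class computed alike show a median of 40%, eight of ten between 37% and 41%: this step lies at that median. Cut in two at their median reaction energy, -22.7 kcal/mol, these steps part so: the more downhill half has its saddle points at a median of 41%, the other half at 39%: in this class the two halves do not part clearly; this step is of the less downhill half. Three classes, computed alike and ordered by their median reaction energies, each with that median and, behind it, the median of how far the bonds have come at its saddle points: an intramolecular Diels-Alder reaction, 166 steps: -36.3 kcal/mol, 35%; this step's class, 174 steps: -22.7 kcal/mol, 40%; a loss of dinitrogen from a 2,5-disubstituted tetrazole to a nitrile imine, 74 steps: +20.4 kcal/mol, 68%.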